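At the reactant end of the path stands `C[C:3](C[C:7](N)([OH:8])[CH3:1])=[O:2]`, with every bond as drawn. C7 carries an amino group, the hydroxyl group O8-H8 and the methyl carbon C1. One methylene group further along the chain sits the carbonyl carbon C3 with its oxygen O2.

The product is `C[C:3](C[C:7](N)=[O:8])([OH:2])[CH3:1]`. Reading one structure against the other gives the list of changes. C7-C1 breaks and C1-C3 forms, so the methyl group moves from one carbon to the other. O8-H8 breaks and O2-H8 forms, so the hydrogen moves from one oxygen to the other. C7-O8 rises to a double bond, and C3-O2 drops to a single bond. The reacting atoms C1, C3, O2, H8, O8 and C7 form a ring of six atoms at the transition state.

What is open? Where do the atoms stand near the start of the stretch in which the bonds change, and what is the energy there? How high is the barrier, and where on the path does the transition state lie? Does the transfer of the hydrogen keep pace with the departure of the methyl group from C7?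

Two conventions are needed to follow the path. On energies: unless something else is named, an energy here is an electronic energy at B3LYP-D3(BJ)/def2-SVP in the gas phase, and a barrier is counted from the minimum at the reactant end of the path. On bonds: by bond order is meant the Wiberg bond order in the IAO basis, by charge the IAO charge.

The place to look near the reactant end is the distance from the methyl carbon to each of its two partners, and the distance from the hydrogen to each oxygen. In the calculation, 4% into the stretch of the path in which the bonds change, the electronic energy at B3LYP-D3(BJ)/def2-SVP in the gas phase stands at 24.2 kcal/mol above the minimum at the reactant end of the path; C1-C3 is 2.55 Å long (bond order 0.02), O2-H8 is 1.71 Å long (0.10), C7-C1 is 1.81 Å long (0.86), O8-H8 is 0.98 Å long (0.76).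

How high does the path go from there? The top of the computed profile corresponds to a barrier in electronic energy above the minimum at the reactant end of the path at B3LYP-D3(BJ)/def2-SVP in the gas phase that comes to 52.5 kcal/mol. A single-point energy on the same geometries yields a barrier in electronic energy above the minimum at the reactant end of the path at ωB97M-V/def2-TZVP//B3LYP-D3(BJ)/def2-SVP in the gas phase that comes to 59.4 kcal/mol.

Where does that top lie? As located on the path, the transition state comes at 47% of the stretch of the path in which the bonds change.

Do the methyl group and the hydrogen move as one? For the bond that the methyl group leaves and the bond that the hydrogen makes, along the path O2-H8 lags behind C7-C1. For the two bonds of the hydrogen itself, along the path O8-H8 and O2-H8 change together.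

What remains is the product end, where the same four distances are worth reading again, methyl carbon to C3 and to C7, hydrogen to O2 and to O8. There, 99% into the stretch of the path in which the bonds change, the electronic energy at B3LYP-D3(BJ)/def2-SVP in the gas phase stands at 0.9 kcal/mol above the minimum at the reactant end of the path; C1-C3 is 1.75 Å long (bond order 0.91), O2-H8 is 0.98 Å long (0.75), C7-C1 is 2.56 Å long (0.01), O8-H8 is 1.66 Å long (0.12).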